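In `O=[C:7]=[CH:3]Cl.C[C:9]1=[CH:8]C1>>C[C@:9]12C[C@H:8]1[C@H:3](Cl)[C:7]2=O`, the bonds to be made are C3-C8 and C7-C9, and each of C3-C7 and C9-C8 drops to a single bond. The step drawn here, read from left to right, is a [2+2] cycloaddition of a ketene with an alkene to a cyclobutanone.

The ketene is `O=[C:7]=[CH:3]Cl`. Its central carbon, C7, carries a double bond to oxygen and a double bond to C3, and it has no other substituent. C3, the terminal carbon of this chain, bears one chlorine atom and one hydrogen atom. The alkene is `C[C:9]1=[CH:8]C1`, a three-membered carbon ring in which C9-C8 is the double bond. C9 bears a methyl group, C8 bears one hydrogen atom, and the third ring atom, an unlabelled methylene carbon, is bonded to both of them.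

The new bond C3-C8 joins the chlorine-bearing carbon of the ketene to the hydrogen-bearing ring carbon of the alkene. The new bond C7-C9 joins the central ketene carbon to the methyl-bearing ring carbon.

The product `C[C@:9]12C[C@H:8]1[C@H:3](Cl)[C:7]2=O` has a new four-membered ring made of C3, C7, C9 and C8, with the carbonyl group at C7, and this ring shares C9-C8 with the three-membered ring. C9 now has four carbon neighbours: the methyl carbon, the methylene carbon, C8 and C7. C8 has the methylene carbon, C9, C3 and its hydrogen atom. C3 has C7, C8, its chlorine atom and its hydrogen atom. The drawing specifies the configuration at C9, C8 and C3.

In this class two molecules meet at the saddle point; level, geometries and harmonic frequencies: B3LYP-D3(BJ)/def2-SVP; ideal gases, 298.15 K, 1 atm each; barriers count from the separated molecules. The Gibbs free energy of activation is the electronic barrier plus the changes in zero-point energy and thermal enthalpy, plus the entropy term, which is minus the temperature times the change in entropy. The barrier goes from 8.7 kcal/mol in electronic energy to 23.0 kcal/mol in free energy: by +14.3 kcal/mol. Two molecules become one unit at the saddle point, so free motion turns into vibration: the entropy term alone comes to +14.1 kcal/mol. Over 86 counted reactions of the class: a median of +14.1 kcal/mol, +12.9 kcal/mol to +14.9 kcal/mol for four in five; here it lies inside that range. What to try on a further reaction of the class: add 14.1 kcal/mol, allow a margin of 1.2 kcal/mol; at least four cases in five stayed inside that. For this reaction the sum is 22.8 kcal/mol, the computed barrier 23.0 kcal/mol: a gap of 0.2 kcal/mol, inside the margin.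

How often such an estimate holds was counted on some computed cases of the class; for further cases it may hold less often.

This step's electronic barrier is better taken from ωB97M-V/def2-TZVP, which on the same geometries gives 15.8 kcal/mol.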